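`N#CC[C:9](CC#N)=[S+:6][O-:5].FC(F)(F)[C:4]#[CH:7]`

Today we look at one position: C9, the carbon drawn with a double bond to sulfur. Four groups are tried there, and each member carries its group twice on C9. You have the cyanomethyl member, `N#CCC(CC#N)=[S+][O-]`; the methoxymethyl member, `COCC(COC)=[S+][O-]`; the cyclopropyl member, `[O-][S+]=C(C1CC1)C1CC1`; and the hydrogen member, `C=[S+][O-]`. Each of the four meets the same alkyne, `C#CC(F)(F)F`.

What do all four have in common? Take the cyanomethyl case as your drawing: `N#CC[C:9](CC#N)=[S+:6][O-:5].FC(F)(F)[C:4]#[CH:7]>>N#CC[C:9]1(CC#N)[S:6][O:5][C:4](C(F)(F)F)=[CH:7]1`. Now go through the labels with me. C9, S6 and O5 make a chain of three atoms, with a formal plus charge on S6 and a formal minus charge on O5. The alkyne offers C4, which bears the trifluoromethyl group, and C7, which bears a hydrogen. Two bonds form: C9-C7 and O5-C4. C9-S6 drops to a single bond, and C7-C4, drawn triple in the alkyne, is drawn double in the product. The product holds a five-membered ring of C9, S6, O5, C4 and C7. In every member, the reacting atoms form a ring of five atoms at the transition state.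

Where does the variation sit? Right on a reacting atom. C9 is one of the two carbons joined by the new bond C9-C7, and both varied groups stay on it in the product. Now sort the members by what you can see in the drawings. In the cyanomethyl and methoxymethyl members, a methylene link stands between C9 and the cyano or methoxy group. In the cyclopropyl member, a carbon of each three-membered ring is bonded straight to C9. The hydrogen member has no carbon substituent on C9 at all. The ring at the transition state and the atoms that take up the new bonds stay the same across all four.

That leaves two open questions. How high is the barrier for each member? And which other quantity changes from member to member along with it? We will take those quantities one at a time.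

You need one convention before any energy appears: barriers are counted from the separated molecules; unless something else is named they are given in electronic energy, in the gas phase, at ωB97M-V/def2-TZVP//B3LYP-D3(BJ)/def2-SVP. Begin with the pair that shares the methylene link, where, in the calculation, the barrier in electronic energy above the separated molecules at ωB97M-V/def2-TZVP//B3LYP-D3(BJ)/def2-SVP in the gas phase for the methoxymethyl member, 18.1 kcal/mol, is lower than that for the cyanomethyl member, 20.4 kcal/mol. Now turn to the remaining pair, for which the barrier in electronic energy above the separated molecules at ωB97M-V/def2-TZVP//B3LYP-D3(BJ)/def2-SVP in the gas phase for the hydrogen member, 19.9 kcal/mol, is lower than that for the cyclopropyl member, 21.1 kcal/mol. Across all four members, the computed barriers cover a range of 3.0 kcal/mol between the lowest and the highest value of the barrier in electronic energy above the separated molecules at ωB97M-V/def2-TZVP//B3LYP-D3(BJ)/def2-SVP in the gas phase in the series.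

What do the structures look like at the top of the climb? Start with the new bond at C9. For the two members with the methylene link, the optimised structures have a C9-C7 distance of 2.25 Å at the transition state of the cyanomethyl member and a C9-C7 distance of 2.24 Å at the transition state of the methoxymethyl member. The remaining two have a C9-C7 distance of 2.29 Å at the transition state of the cyclopropyl member and a C9-C7 distance of 2.21 Å at the transition state of the hydrogen member. Next, look across the ring to the oxygen end, where, in the calculation, in rising order of the length of O5-C4 at the transition state: the cyclopropyl member, 2.03 Å; the cyanomethyl member, 2.13 Å, and the methoxymethyl member, 2.15 Å, about the same; the hydrogen member, 2.19 Å. And the O5-C4 distance at the transition state, does it go along with the barrier?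

Among the four members, in two of the three pairs that differ in both, the lower barrier in electronic energy above the separated molecules at ωB97M-V/def2-TZVP//B3LYP-D3(BJ)/def2-SVP in the gas phase goes with the longer O5-C4 distance at the transition state, in the other one with the shorter: the two do not go one way together; in one further pair the barrier differs though that distance does not.

Distances give you one view of the saddle point, and bond orders give you another. By bond order is meant the Wiberg bond order in the IAO basis, at B3LYP-D3(BJ)/def2-SVP. Where on the path does the saddle point stand? In the calculation, the transition state is early in all four members. How far has each new bond come in each member? Take the members in the order you met them. C9-C7 has covered 33% of the way to its product bond order at the transition state of the cyanomethyl member, and O5-C4 has covered 26% of the way to its product bond order. Moving to the methoxymethyl case, C9-C7 has covered 31% of the way to its product bond order at the transition state of the methoxymethyl member, and O5-C4 has covered 25% of the way to its product bond order. With the cyclopropyl groups on C9, C9-C7 has covered 31% of the way to its product bond order at the transition state of the cyclopropyl member, and O5-C4 has covered 30% of the way to its product bond order. Finally, with two hydrogens on C9, C9-C7 has covered 34% of the way to its product bond order at the transition state of the hydrogen member, and O5-C4 has covered 24% of the way to its product bond order.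

Now leave the saddle point and compare the two sides of each reaction: the open partners on the one hand and the closed five-membered ring on the other. In the calculation, in rising order of the reaction energy in electronic energy between the separate, relaxed molecules of the two sides at ωB97M-V/def2-TZVP//B3LYP-D3(BJ)/def2-SVP in the gas phase: the methoxymethyl member, -59.0 kcal/mol; the cyanomethyl member, -57.0 kcal/mol, and the hydrogen member, -56.5 kcal/mol, about the same; the cyclopropyl member, -52.3 kcal/mol. Does the reaction energy go along with the barrier here?

Among the four members, in every pair that differs in both, the lower barrier in electronic energy above the separated molecules at ωB97M-V/def2-TZVP//B3LYP-D3(BJ)/def2-SVP in the gas phase goes with the lower reaction energy between the separate, relaxed molecules of the two sides.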